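`C[C:6]1(C)[O:9][CH:4]=[C:2]1C(=O)C(F)(F)F>>C[C:6](C)=[C:2](C(=O)C(F)(F)F)[CH:4]=[O:9]`

`C[C:6]1(C)[O:9][CH:4]=[C:2]1c1cccc([N+](=O)[O-])c1>>C[C:6](C)=[C:2](c1cccc([N+](=O)[O-])c1)[CH:4]=[O:9]`

One class holds both reactions shown: taken from left to right as drawn, either one is a four-electron ring opening of a 2H-oxete.

The trifluoroacetyl member and the 3-nitrophenyl member share one four-membered ring on the left-hand side, built from C2, C4, O9 and C6, with two methyl groups on C6 and a hydrogen on C4. In this ring, O9 links C4 to C6, C2 links C4 to C6 from the opposite corner, and C4 and C2 are joined by a double bond. On the right-hand side of each reaction stands an open-chain molecule in which C2 carries three carbon substituents: the aldehyde carbon C4, the carbon C6 with its methyl groups, and the group that tells the members apart. In both reactions the O9-C6 bond breaks, and the ring is gone with it. O9-C4 rises to a double bond, and C2-C6 rises to a double bond as well. C4-C2 drops to a single bond. The one group changed is the substituent on C2. In the trifluoroacetyl member, C2 bears a carbonyl carbon that also carries a trifluoromethyl group. In the 3-nitrophenyl member, C2 bears a benzene ring, with a nitro group at the meta position relative to the ring carbon attached to C2. On both sides of each reaction this group stands directly on C2, an atom whose bonds change. The trifluoromethyl group and the nitro group lie further off.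

What is compared throughout is the electronic reaction energy in the gas phase; the same structures, those optimised at B3LYP-D3(BJ)/def2-SVP, are used at both levels; one definition serves both members: right-hand side less left-hand side, taken between the reactant and the product, each at its lowest located minimum; two reaction energies within 1.0 kcal/mol of each other are too close to call; otherwise the more negative one is named as the lower. Taken at M06-2X/def2-TZVP, the reaction energy is -11.0 kcal/mol in the trifluoroacetyl member's case and -15.7 kcal/mol in the 3-nitrophenyl member's: the 3-nitrophenyl member is lower in reaction energy by 4.7 kcal/mol. At ωB97M-V/def2-TZVP the reaction energy of the trifluoroacetyl member is -10.4 kcal/mol and that of the 3-nitrophenyl member -16.0 kcal/mol; the difference comes to 5.6 kcal/mol, and the lower value belongs to the 3-nitrophenyl member. The 3-nitrophenyl member's reaction energy less the trifluoroacetyl member's equals the energy of an exchange on paper, in which the 3-nitrophenyl member's reaction runs forwards and the trifluoroacetyl member's backwards. On going from M06-2X/def2-TZVP to ωB97M-V/def2-TZVP the reaction energy of the trifluoroacetyl member shifts by +0.6 kcal/mol, the one of the 3-nitrophenyl member by -0.3 kcal/mol; that takes the difference from -4.7 kcal/mol to -5.6 kcal/mol: a change of 0.9 kcal/mol. In this class, where 368 pairs of 264 reactions are counted, by size, reaction energies shift by 0.3 kcal/mol in the median and differences change by 0.4 kcal/mol; eight in ten differences change by no more than 0.8 kcal/mol; 296 pairs can be ranked at M06-2X/def2-TZVP, and at ωB97M-V/def2-TZVP the ranking is unchanged in 280, reversed in none and lost, as too close, in 16; this pair is part of that count. For a pair of the class that was not counted, the difference at M06-2X/def2-TZVP serves as the estimate at ωB97M-V/def2-TZVP, to within 0.8 kcal/mol eight times out of ten; the ranking is kept in 280 of 296 ranked pairs; for a single reaction energy the median shift, 0.3 kcal/mol, is not above the 0.4 kcal/mol by which a difference changes; the accuracy of either level is not what these counts test. This pair: a change of 0.9 kcal/mol in the difference, outside the 0.8 kcal/mol that covers eight pairs in ten; and the 3-nitrophenyl member keeps the lower reaction energy from M06-2X/def2-TZVP to ωB97M-V/def2-TZVP.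

How often such an estimate holds was counted on some computed cases of the class; for further cases it may hold less often.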